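Bonds to make and break, by atom label, read off this drawing: `CC(C)(c1cccc(Cl)c1)[C:4]#[CH:1].C[S:8][OH:3]>>CC(C)(c1cccc(Cl)c1)[C:4](=[CH2:1])[S@@:8](C)=[O:3]`. As drawn, from left to right, this step is a syn addition of a sulfenic acid to an alkyne over five centres, giving the vinyl sulfoxide.

The list is short: C1-H3 forms, C4-S8 forms, O3-H3 breaks. That makes two new bonds and one lost, with H3 passing from O3 to C1.

Left side, the alkyne. C1 is the terminal carbon, carrying its own hydrogen and triple-bonded to C4. C4 is the internal alkyne carbon. Its other neighbour is a carbon bearing two methyl groups and a benzene ring, and that ring has a chlorine meta to the attachment.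

Left side, the sulfenic acid. It is a small molecule: a methyl group on S8, S8 singly bonded to O3, and O3 bonded to H3.

Right side, one molecule, the vinyl sulfoxide. C1 is now a methylene end, with the former H3 beside its original hydrogen, and C1-C4 is drawn double. C4 has three neighbours: C1, S8 and the carbon with the two methyl groups. The sulfur therefore stands on the internal carbon, and the added hydrogen on the terminal one. S8 also has three neighbours: its methyl group, C4 and O3. The sulfur-oxygen bond, drawn single on the left, is drawn double here, and O3 has no hydrogen on this side. The drawing gives S8 a defined configuration, a stereocentre absent from both reactants. All three molecules are drawn without formal charges.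

Reaction energies are differences between the separate, relaxed molecules of the two sides; electronic energies in the gas phase are used throughout; both levels are run on one set of geometries, from B3LYP-D3(BJ)/def2-SVP. From B3LYP/def2-SVP to B3LYP-D3(BJ)/def2-SVP this step's reaction energy goes from -16.4 kcal/mol to -27.6 kcal/mol: the reaction energy shifts by -11.2 kcal/mol. In this class, with 289 steps counted, the same change of level shifts the reaction energy by -7.2 kcal/mol in the median, by -9.7 kcal/mol to -5.6 kcal/mol in eight of ten; this step, one of those counted, lies under that span. For a further step of this class, take 7.2 kcal/mol off its reaction energy at B3LYP/def2-SVP to estimate the one at B3LYP-D3(BJ)/def2-SVP, give or take 2.5 kcal/mol, that span's farthest reach from its median; the margin is on the shift between the two levels alone, not on how accurate either level is. Worked on this step, -16.4 kcal/mol less 7.2 kcal/mol makes -23.6 kcal/mol; the value computed at B3LYP-D3(BJ)/def2-SVP is -27.6 kcal/mol; the difference, 4.0 kcal/mol, is outside the margin.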